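`C[CH3:5].[H]/[N:6]=[N+:7](\[C@@H](C)N)[C-:4]=C`

The bonds C5-C4, N6-H5 and C5-H5 are the ones to be made and broken in `C[CH3:5].[H]/[N:6]=[N+:7](\[C@@H](C)N)[C-:4]=C>>C=[C:4]([N:7](C(C)N)[NH2:6])[CH2:5]C`. This step is classed by the bonds that change in it: a carbon-carbon bond forms, a hydrogen-nitrogen bond forms, a carbon-hydrogen bond breaks and a nitrogen-nitrogen double bond becomes a single bond; the other members are steps that start from two molecules, taken from a public data set and computed anew, that share this pattern. Of a structure only the changing bonds, and which of them have an atom in common, decide on membership; 9 non-hydrogen atoms is the largest member's size. One molecule is ethane: C5 bears a methyl group and three hydrogens, H5 among them. The other molecule carries two formal charges on neighbouring atoms, plus on N7 and minus on C4. N7 has three neighbours: N6, C4 and a stereogenic carbon that bears a methyl group, an amino group and a hydrogen. N6 bears one hydrogen and is joined to N7 by a double bond. C4 bears no hydrogen; besides N7, its only neighbour is a terminal methylene group, held by a double bond. In the step, H5 passes from C5 to N6: C5-H5 breaks and N6-H5 forms. C5 attaches to C4 through the new bond C5-C4, and N7-N6 drops to a single bond. At the saddle point, C4, N7, N6, H5 and C5 form a ring of five atoms. The product is a neutral substituted hydrazine, in which C4 bears an ethyl group and N6 bears two hydrogens. Geometries from B3LYP-D3(BJ)/def2-SVP; on them electronic energies in the gas phase, barriers from the separated molecules. This step's barrier reads 28.2 kcal/mol at M06-2X/def2-TZVP and 28.1 kcal/mol at ωB97M-V/def2-TZVP, a move by -0.1 kcal/mol. In its class, 44 steps computed alike, the same change comes to -0.9 kcal/mol in the median and to between -1.4 kcal/mol and -0.1 kcal/mol in eight of ten: this step lies at the upper edge of that span. An estimate for a next step of the class computed alike: its barrier at M06-2X/def2-TZVP and the class's median on top, 0.8 kcal/mol either way, for the barrier at ωB97M-V/def2-TZVP; eight of ten or more of the counted steps bear that out. Left as it stands, this step's 28.2 kcal/mol at M06-2X/def2-TZVP lies 0.1 kcal/mol from its barrier at ωB97M-V/def2-TZVP; with the median added the sum reads 27.3 kcal/mol and misses by 0.8 kcal/mol: within the allowance; here the barrier at M06-2X/def2-TZVP taken as it is lies nearer than the sum. This step is one of the 44 steps counted.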